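What changes between the two sides of this step, and how does the calculation place those two sides?

Take the drawing first, with its labels, and look at the groups on the reacting atoms: `C/[N:2]=[N+:3](\C)[N-:4]C(=O)C(F)(F)F.N#CC[CH:8]=[CH2:6]>>C[N:2]1[N:3](C)[N:4](C(=O)C(F)(F)F)[C@H:8](CC#N)[CH2:6]1`.

As drawn, from left to right, this step is a 1,3-dipolar cycloaddition of an azimine to an alkene.

The left side holds two molecules. The azimine `C/[N:2]=[N+:3](\C)[N-:4]C(=O)C(F)(F)F` is an open chain of three nitrogens, N2, N3 and N4. N2 carries a methyl group and is drawn with a double bond to N3. N3 carries a second methyl group and the formal positive charge. N4 carries the formal negative charge and a trifluoroacetyl group, whose carbonyl carbon is bonded directly to N4. The alkene `[CH2:6]=[CH:8]CC#N` has its double bond between C6 and C8. C6 is a methylene end with two hydrogens. C8 carries one hydrogen and the cyanomethyl group, and one methylene carbon separates the cyano group from C8.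

N2 and N4 are the two ends of the azimine chain, and C6 and C8 are the two ends of the alkene's double bond. Each end of one molecule takes one end of the other.

The right side holds one molecule, `C[N:2]1[CH2:6][C@@H:8](CC#N)[N:4](C(=O)C(F)(F)F)[N:3]1C`, with a five-membered ring of three nitrogens and two carbons and with no formal charges. Two bonds form, N2-C6 and N4-C8. No bond is lost outright: N2-N3 drops to a single bond, and C6-C8 drops to a single bond. C8 is drawn as a stereocentre in the product, with one configuration given.

In this class two molecules become one; both reaction energies are differences between the separate, relaxed molecules of the two sides, product side less reactant side; everything here is at B3LYP-D3(BJ)/def2-SVP in the gas phase, the geometries and harmonic frequencies too. This step has an electronic reaction energy of -47.3 kcal/mol; with zero-point energy it stands at -42.5 kcal/mol: a correction of +4.8 kcal/mol. The correction is a change in zero-point energy, the energy that every vibration keeps even at absolute zero: two molecules end as one, so free motion has turned into further vibrations, and the product side holds more zero-point energy. Taking every class together, over 22,029 computed steps in which two molecules become one, none larger than 28 non-hydrogen atoms, the corrections centre on a median of +4.5 kcal/mol, with four in five between +3.4 kcal/mol and +5.6 kcal/mol; so a step of no known class is estimated by its electronic reaction energy plus 4.5 kcal/mol, with 1.1 kcal/mol as the margin. That margin comes from the classes counted, most of them cycloadditions, and holds less often outside them. Narrowed to this class (232 counted steps) the median correction is +4.6 kcal/mol and four in five fall between +4.2 kcal/mol and +5.1 kcal/mol; the step told here stands inside that range. The finer rule puts the reaction energy with zero-point energy of a further step of the class at its electronic reaction energy plus 4.6 kcal/mol, margin 0.5 kcal/mol, as far as that range reaches from the median; neither margin says how accurate a reaction energy is at this level: each measures the spread of the correction. For this step the count of molecules alone leads to -42.8 kcal/mol, the calculation to -42.5 kcal/mol: a gap of 0.3 kcal/mol, inside the count's margin of 1.1 kcal/mol. The class's rule on this step: -47.3 kcal/mol plus 4.6 kcal/mol gives -42.7 kcal/mol, 0.2 kcal/mol from the computed -42.5 kcal/mol, inside the class's margin of 0.5 kcal/mol; on this step the class's rule is the closer of the two.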